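Question: how does `C/[CH:3]=[C:2](C)\[C:7](N)=[CH:5]/N` close to `CC1=C(N)C(N)C1C`, how high is the barrier, and what does the transition state look like?

On seeing the structures, the forecaster thought of a thermal electrocyclic ring closure of a chain of four carbon atoms. It pictured the chain from C3 through C2 and C7 to C5 folding until its two ends could bond. The two ends were expected to twist in the same sense as they approach. For the barrier the forecaster reasoned from the usual cost of a closure of an unsubstituted diene. The amino group on C5 and the methyl groups should take something off that cost, and the forecaster thought that the lost conjugation of the two amino groups with the diene would put something back. The product was expected to lie above the reactant in energy, so the forecaster concluded that the transition state would be late. The new bond at that point should then already be fairly short, with the ends pictured about midway through their twist.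

Now the structures as drawn. In the labelled reaction `C/[CH:3]=[C:2](C)\[C:7](N)=[CH:5]/N>>C[CH:3]1[C:2](C)=[C:7](N)[CH:5]1N` one bond, C5-C3, forms and closes a ring. The product ring has four atoms, and its one double bond lies between C7 and C2. C7-C5 drops to a single bond, C7-C2 rises to a double bond, and C2-C3 drops to a single bond. At the transition state the reacting atoms C3, C2, C7 and C5 form a ring of four atoms.

The geometry comes before the energy. The optimised saddle point has a single imaginary frequency of 505i cm-1, and it shows a C5-C3 distance of 2.32 Å at the transition state. On that distance, the forecast of 2.15 Å for C5-C3 came out 0.17 Å too short. The closed ring has a C5-C3 distance of 1.58 Å at the product end of the path.

The next question is how high the saddle point lies. As a convention, what follows is electronic energy at B3LYP-D3(BJ)/def2-SVP in the gas phase wherever nothing else is named, with each barrier counted from the minimum at the reactant end of the path. The calculation finds a barrier in electronic energy above the minimum at the reactant end of the path at B3LYP-D3(BJ)/def2-SVP in the gas phase that comes to 45.5 kcal/mol. The blind forecast of 41.0 kcal/mol for the barrier in electronic energy above the minimum at the reactant end of the path at B3LYP-D3(BJ)/def2-SVP in the gas phase came out 4.5 kcal/mol too low. For the step as a whole the two minima give a reaction energy in electronic energy between the minima at the two ends of the path at B3LYP-D3(BJ)/def2-SVP in the gas phase that comes to 3.4 kcal/mol.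

What remains is how far the bonds have come at the saddle point. For the quantities used here, the charges are IAO charges and the bond orders are of Wiberg's kind, in the IAO basis. The terminal carbon atoms carry a charge of -0.04 e on C5 at the reactant end of the path and a charge of -0.16 e on C3. At the saddle point the same two atoms have a charge of -0.04 e on C5 at the transition state and a charge of -0.16 e on C3. The new bond shows a bond order of 0.47 for C5-C3. Around the chain stand a bond order of 1.23 for C7-C5, a bond order of 1.45 for C7-C2 and a bond order of 1.32 for C2-C3. In the computed path, along the path the bonds change in one stage. For the closing bond, C5-C3 has made 48% of its change in bond order at the transition state. As to where the saddle point stands on the path, the blind forecast that the transition state would be late does not hold: the saddle point is central.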